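Start with what the drawing shows: `F[B-:4](F)([CH2:3][CH:8]=[CH2:7])[N+:5](Cc1ccncc1)=[CH2:2]>>F[B:4](F)[N:5](Cc1ccncc1)[CH2:2][CH2:7][CH:8]=[CH2:3]`. On the left, B4 carries two fluorine atoms, N5 and the allyl group, bound through C3. N5 carries a pyridylmethyl group and a double bond to the methylene carbon C2. The formal charges are plus on N5 and minus on B4. The allyl chain runs from C3 over C8 to its terminal carbon C7. The step drawn here, read from left to right, is a transfer of the allyl group from boron to the imine carbon within the adduct of an allylborane with an imine, over a ring of six, giving an aminoborane.

What has to change? C7-C2 forms and C3-B4 breaks. C8-C3 rises to a double bond, C7-C8 drops to a single bond, and N5-C2 drops to a single bond. The drawing leaves the real questions open. Do these changes belong to one event, or does the path stop at an intermediate? How far has each bond come at the saddle point? What does the crossing cost?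

Take the path itself. The path has a single stage, and along the path C7-C2 and C3-B4 change together.

What geometry marks the crossing? The optimised saddle point, with a single imaginary frequency of 410i cm-1, has lengths of 2.14 Å for C7-C2 and 1.87 Å for C3-B4 at the transition state. Against those lengths stand a C3-B4 distance of 1.63 Å at the reactant end of the path and a C7-C2 distance of 1.54 Å at the product end of the path.

Lengths alone leave the progress unmeasured. Charges are IAO charges and bond orders are Wiberg bond orders in the IAO basis, at B3LYP-D3(BJ)/def2-SVP. C7-C2 stands at 42% of its change in bond order at the transition state, and C3-B4 stands at 35% of its change in bond order. On average the two forming and breaking bonds stand at 39% of their change in bond order, and the transition state is early.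

And the neighbouring bonds? The calculation has C8-C3 with a bond order of 1.33 at the transition state, C7-C8 with a bond order of 1.48 and N5-C2 with a bond order of 1.41. Beside them stands B4-N5 with a bond order of 0.87.

How high is the barrier, and does the answer hang on the method? Unless the sentence names something else, read every energy as electronic energy at ωB97M-V/def2-TZVP on geometries from B3LYP-D3(BJ)/def2-SVP in the gas phase and every barrier as measured from the minimum at the reactant end of the path. The path computed for this step runs through the boat saddle point. On the geometries optimised at B3LYP-D3(BJ)/def2-SVP, the saddle point's and those of the minima on both sides, the barrier in electronic energy above the minimum at the reactant end of the path in the gas phase comes to 9.4 kcal/mol at B3LYP-D3(BJ)/def2-SVP, 10.6 kcal/mol at B3LYP/6-31G(d), 8.0 kcal/mol at PBE0-D3(BJ)/def2-SVP, 11.9 kcal/mol at ωB97X-D/def2-SVP and 13.6 kcal/mol at ωB97M-V/def2-TZVP.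

What of a continuum medium? Going from the gas phase to the SMD (solvation model based on density) continuum model of acetonitrile at B3LYP-D3(BJ)/def2-SVP, in electronic energy, raises the barrier, counted from the reactant at its lowest located minimum, by 2.0 kcal/mol.

Where does the step end? It ends with a reaction energy that comes to -27.3 kcal/mol in electronic energy between the minima at the two ends of the path at ωB97M-V/def2-TZVP//B3LYP-D3(BJ)/def2-SVP in the gas phase.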